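`CC(=O)c1cccc([C:1]#[N+:6][S-:7])c1.CO[CH:2]=[CH2:3]>>CO[C@H:2]1[S:7][N:6]=[C:1](c2cccc(C(C)=O)c2)[CH2:3]1`

`CC(=O)c1cccc([C:1]#[N+:6][S-:7])c1.C[CH:2]=[CH2:3]>>CC(=O)c1cccc([C:1]2=[N:6][S:7][C@H:2](C)[CH2:3]2)c1`

The two reactions drawn here belong to one class: read from left to right, each is a 1,3-dipolar cycloaddition of a nitrile sulfide to an alkene.

The single change between the two structures is the group on C2, an atom of the alkene that gains a bond in the reaction: a methoxy group, attached through its oxygen, in the methoxy member, and a methyl group, attached through its carbon, in the methyl member. The nitrile sulfide is the same molecule in each reaction: a benzene ring carrying an acetyl group and, meta to it, the nitrile carbon C1. C1 is triple-bonded to N6, which carries a formal positive charge, and N6 is bonded to S7, which carries a formal negative charge. The alkene is methyl vinyl ether in the methoxy member and propene in the methyl member; C2 bears one hydrogen, and C3 is the methylene end. Two bonds form in each reaction: C1-C3 joins the nitrile carbon to the methylene end, and S7-C2 joins the sulfur to the substituted alkene carbon. No link between two atoms is lost: C3-C2 drops to a single bond, and C1-N6 is drawn as a double bond in the product. Each product is a neutral five-membered ring holding one sulfur, one nitrogen and three carbons. In it, C1 keeps the acetyl-bearing benzene ring, C3 is a ring methylene, and C2 is a stereocentre.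

Both media are asked on one set of geometries, optimised in the gas phase; both members' barriers are counted from the separated molecules; two barriers that lie 1.0 kcal/mol or less apart count as too close to call; electronic energy and the level B3LYP-D3(BJ)/def2-SVP hold for every barrier here.

In the gas phase the calculation gives 3.3 kcal/mol for the methoxy member and 4.5 kcal/mol for the methyl member; the methoxy member's is the lower by 1.2 kcal/mol.

In a conductor-like polarizable continuum model of toluene the barrier is 4.2 kcal/mol for the methoxy member and 5.7 kcal/mol for the methyl member; the gap is 1.5 kcal/mol, and the lower barrier is the methoxy member's.

Between the gas phase and the conductor-like model of toluene the two barriers move by +0.9 kcal/mol (the methoxy member) and +1.2 kcal/mol (the methyl member); taken as the methyl member's barrier less the methoxy member's, the gap is +1.2 kcal/mol in the gas phase and +1.5 kcal/mol in the conductor-like model of toluene, a move of 0.3 kcal/mol.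

Over 522 counted pairs, made of 364 reactions of this class, a single barrier moves by a median of 1.5 kcal/mol, the gap of a pair by a median of 0.3 kcal/mol, signs left aside; eight of ten gaps keep within 0.6 kcal/mol; counted over the 284 pairs whose gap is called in the gas phase: the same order in the conductor-like model of toluene in 258, the other order in none, too close to call in 26; this pair is among those counted.

As for a further pair of this class, the gap in the gas phase carries over to the conductor-like model of toluene as it is, within 0.6 kcal/mol in eight cases of ten; against a gap's 0.3 kcal/mol, a barrier's own median move is 1.5 kcal/mol: twice as much or more; these numbers are on the change of medium alone, not on how true the continuum model is.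

Worked on this pair: a move of 0.3 kcal/mol, within the 0.6 kcal/mol that eight of ten keep; the pair's order holds: the methoxy member has the lower barrier in the gas phase and in the conductor-like model of toluene.

How often such an estimate holds was counted on some computed cases of the class; for further cases it may hold less often.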